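On seeing the two structures, the forecaster thought of a ring closure in one pass, with no species in between. Partner A is `CC(C)(C)[N:3]=[N+:6]=[N-:2]`, which bears N2, N3 and N6, and partner B is `[CH:9]#[C:7]C(F)(F)F`, which bears C7 and C9. As drawn, the tert-butyl group sits on N3 and the trifluoromethyl group sits on C7. In the product `CC(C)(C)[n:3]1[n:6][n:2][cH:9][c:7]1C(F)(F)F` these two groups stand on neighbouring ring atoms. N3-C7 forms and N2-C9 forms, and a five-membered ring results.

What would have to be known to put a number on the climb? The forecaster reasoned that the forming N3-C7 bond would bring the two large groups into direct contact. It expected this contact to raise the barrier relative to the other orientation. The forecaster argued that the electronic preference of the alkyne would also work against this orientation. From both effects it expected a demanding cycloaddition, counted from the complex of the two molecules.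

How were the two new bonds supposed to look at the saddle point? The forecaster expected N2-C9 to be the more advanced bond, since it would join the terminal nitrogen to the open terminal carbon. It expected N3-C7 to trail and to remain the longer of the two. As to the position on the path, the forecaster pictured a ring clearly forming, with both new bonds expected to be still stretched beyond their final lengths. On those grounds the forecaster judged the transition state to be central.

Now to the calculation, and the geometry is the thing to ask for at the start. How far apart are N3 and C7 at the saddle point? The optimised structure has N3-C7 at 2.22 Å at the transition state. On this distance, the forecast of 2.35 Å for N3-C7 came out 0.13 Å too long, which counts as a hit. And the other pair of atoms? The same structure shows N2-C9 at 2.09 Å. The forecast of 2.15 Å for N2-C9 came out 0.06 Å too long, which counts as a hit. For scale one needs the finished ring, where the path ends with N3-C7 at 1.37 Å at the product end of the path and N2-C9 at 1.35 Å.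

Distances alone do not tell how much bonding there is. A measure has to be fixed for that: the bond orders are of Wiberg's kind, in the IAO basis and the charges are IAO charges, at B3LYP-D3(BJ)/def2-SVP. By this measure the saddle point carries a bond order of 0.27 for N3-C7 at the transition state and a bond order of 0.34 for N2-C9. The alkyne bond keeps a bond order of 2.51 for C7-C9. What share of the way is that? N3-C7 has made 22% of its change in bond order, and N2-C9 has made 24% of its change in bond order. Where the saddle point lies on the path is then the question: the blind forecast that the transition state would be central does not hold: this is an early transition state.

What does it cost each molecule to reach this shape? A convention for the energies comes in here: energies are given in electronic energy at ωB97M-V/def2-TZVP//B3LYP-D3(BJ)/def2-SVP in the gas phase, unless something else is named, and a barrier is counted from the complex of the two partners. Bending the azide takes an electronic distortion energy of partner A of 17.4 kcal/mol at B3LYP-D3(BJ)/def2-SVP in the gas phase. For the alkyne the calculation finds an electronic distortion energy of partner B of 10.0 kcal/mol at B3LYP-D3(BJ)/def2-SVP in the gas phase. Against these costs stands an electronic interaction energy of -17.7 kcal/mol between the two distorted partners at the transition state at B3LYP-D3(BJ)/def2-SVP in the gas phase. How do the three combine? The 17.4 kcal/mol of electronic energy to distort partner A, the 10.0 kcal/mol of electronic energy to distort partner B and the electronic interaction energy of -17.7 kcal/mol between them add up to the barrier of 9.7 kcal/mol in electronic energy above the separated molecules at B3LYP-D3(BJ)/def2-SVP in the gas phase.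

What lies at the end of the path? The ring closure comes with a reaction energy of -70.9 kcal/mol in electronic energy between the minima at the two ends of the path at ωB97M-V/def2-TZVP//B3LYP-D3(BJ)/def2-SVP in the gas phase.

That leaves the height of the climb from the complex, the quantity the whole argument was aimed at. The computed path has a barrier in electronic energy above the complex of the two partners at ωB97M-V/def2-TZVP//B3LYP-D3(BJ)/def2-SVP in the gas phase that comes to 20.6 kcal/mol. Set against that figure, the blind forecast of 25.0 kcal/mol for the barrier in electronic energy above the complex of the two partners at ωB97M-V/def2-TZVP//B3LYP-D3(BJ)/def2-SVP in the gas phase came out 4.4 kcal/mol too high.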